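The question is this: in the step `CCC[C@:8]1(CC)[CH2:5][C:7](=O)[O:6]1>>CCC[C:8](CC)=[O:6].O=[C:7]=[CH2:5]`, which bonds change, where along the path does the transition state lie, and how high is the barrier?

The answer starts with the groups on the drawn reactant. C8 bears a propyl group and an ethyl group, and it is bonded to two further atoms, the methylene carbon C5 and the oxygen O6. C5 carries two hydrogens and links C8 to C7. C7 is the carbonyl carbon of the ester group: it carries the carbonyl oxygen outside the ring and is bonded to O6. O6 therefore sits between C7 and C8. The reactant as drawn holds a four-membered lactone ring.

Comparing the two sides of the arrow, C5-C8 breaks and O6-C7 breaks. C8-O6 rises to a double bond, the carbonyl of the ketone `CCC[C:8](=[O:6])CC`, and C5-C7 rises to a double bond in the ketene `[CH2:5]=[C:7]=O`. The propyl and ethyl groups stay on C8 on both sides of the arrow. C5 and C7 end up in one molecule and C8 and O6 in the other, so the ring splits into two fragments. As drawn, from left to right, this step is a [2+2] cycloreversion of a beta-lactone to a ketene and a carbonyl compound.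

From these structures one would expect a thermally demanding step. The forecaster reasoned that the ring would have to be torn apart before much new pi bonding had developed. The ketene would also be a high-energy fragment on the product side. The forecaster concluded that the reaction would be clearly endothermic and the barrier high. That energy balance should put the transition state on the product side of the path, with carbonyl and ketene character already present. The forecaster concluded that the transition state would be late.

The two breaking bonds were expected to differ. The forecaster judged C5-C8 to be a plain single bond at a quaternary centre and the weakest link of the ring. That bond should stretch first. The forecaster reasoned that conjugation in the ester group should give O6-C7 partial double-bond character. That bond would then resist lengthening until C5-C8 was largely gone. The forecaster pictured one concerted path with one transition state and no intermediate. Within that single stage the carbon-carbon bond should lead and the carbon-oxygen bond should follow.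

For everything that comes next, energies are given in electronic energy at B3LYP-D3(BJ)/def2-SVP in the gas phase, unless something else is named, and a barrier is counted from the minimum at the reactant end of the path. By bond order is meant the Wiberg bond order in the IAO basis, by charge the IAO charge.

The atoms to watch are those of the two ring bonds that break, C5-C8 and O6-C7, together with the energy that goes with them. At 25% of the stretch of the path in which the bonds change the electronic energy at B3LYP-D3(BJ)/def2-SVP in the gas phase is 34.4 kcal/mol above the minimum at the reactant end of the path, with C5-C8 at 1.95 Å (bond order 0.78), O6-C7 at 1.43 Å (0.90).

The next thing to locate is the summit of the path. The transition state lies at 59% of the stretch of the path in which the bonds change. The blind forecast that the transition state would be late does not hold: judged by how far the bond changes have come, the transition state is central.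

How high is that summit? The climb to it comes out as a barrier in electronic energy above the minimum at the reactant end of the path at B3LYP-D3(BJ)/def2-SVP in the gas phase that comes to 50.7 kcal/mol. Beside it stands a barrier in electronic energy above the minimum at the reactant end of the path at ωB97M-V/def2-TZVP//B3LYP-D3(BJ)/def2-SVP in the gas phase that comes to 54.9 kcal/mol. On the height, the blind forecast of 55.0 kcal/mol for the barrier in electronic energy above the minimum at the reactant end of the path at B3LYP-D3(BJ)/def2-SVP in the gas phase lies 4.3 kcal/mol over the calculated value.

Do the two ring bonds break together or one after the other? C5-C8 reaches half of its change at 48% of the stretch of the path in which the bonds change, and O6-C7 reaches half of its change at 60% of that stretch. The blind forecast that C5-C8 would change before O6-C7 along the path has the numbers leaning in its favour: they put C5-C8 ahead, though not by enough on every measure for a firm call.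

How many stages does the path have? The forecast that the path would run in one stage holds: along the path the bonds change in one stage.

One more point remains to inspect, near the close of the stretch, again with the two ring bonds in view. At 97% of the stretch of the path in which the bonds change the electronic energy at B3LYP-D3(BJ)/def2-SVP in the gas phase is 37.8 kcal/mol above the minimum at the reactant end of the path, with C5-C8 at 2.70 Å (bond order 0.03), O6-C7 at 2.15 Å (0.11). At 97% of that stretch the path is not yet at its end: the energy there lies 14.9 kcal/mol above the minimum at the product end of the path. The calculation gives a 22.9 kcal/mol reaction energy in electronic energy between the minima at the two ends of the path at B3LYP-D3(BJ)/def2-SVP in the gas phase.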